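What are the barrier of this step and the lengths of its forming and breaking bonds at the transition state? The forecaster could see the structures, the bonds that change, the level and the medium, and it could see no number of the calculation. The step as drawn is `[c:2]1([cH:10][c:6]([cH:1][cH:5]c1/C=N/N/C(N/N=C/c1c(O)cc(Cl)cc1)=N/[H])Cl)[O:3][CH2:4][CH:7]=[CH2:9]>>[CH:5]1[CH:1]=[C:6]([C@@H:10]([CH2:9][CH:7]=[CH2:4])[C:2](C=1/C=N/N/C(=N/[H])N/N=C/c1ccc(cc1O)Cl)=[O:3])Cl`. What happens here is a Claisen rearrangement of an allyl aryl ether. In the reactant, O3 links the ring carbon C2 to the allyl chain of C4, C7 and C9, and C10 is the ring carbon next to C2. In the product, C9 is bonded to C10 and O3 is a carbonyl oxygen on C2. C9-C10 forms and C4-O3 breaks, O3-C2 turns into a double bond, C7-C4 rises to a double bond and C9-C7 drops to a single bond.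

The forecaster reasoned that the step would give up the aromatic ring. It thought that the new carbonyl at C2 and the new carbon-carbon bond would repay this only in part. The forecaster argued that the gas phase would offer no stabilising help. The chlorine on C6 and the hydrazone-type chain should change this only slightly. The guanidine-like part and the second aryl ring should be spectators. The forecaster pictured a transition state with the carbon-oxygen bond stretched and the forming bond long. It reasoned that the aromatic ring would resist attack. C9-C10 should therefore be slightly longer than C4-O3 at the saddle point.

Both energies and geometries were computed with OrbMol v2 (a neural network potential). The measure is gas-phase electronic energy, from the minimum on the reactant side. The calculation arrives at a 36.0 kcal/mol barrier. The blind guess of 37.0 kcal/mol for the barrier lay 1.0 kcal/mol too high. This step carries an 8.7 kcal/mol reaction energy from start to end of the path. A single starting conformer lies behind the barrier.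

Bond orders are Wiberg's, by GFN2-xTB. The transition state has C4-O3 with a bond order of 0.31 at the saddle and C9-C10 with a bond order of 0.35. The bonds of the carbonyl and the allyl chain show O3-C2 with a bond order of 1.45, C7-C4 with a bond order of 1.49 and C9-C7 with a bond order of 1.45. Around the ring stand C2-C10 with a bond order of 1.19 and C10-C6 with a bond order of 1.25. Further round stand C6-C1 with a bond order of 1.52 and C1-C5 with a bond order of 1.31.

For the carbon-oxygen bond, the optimised structures have a C4-O3 length of 1.44 Å at the reactant end and C4-O3 measuring 2.08 Å in the transition state. The guess of 2.25 Å for C4-O3 ended up 0.17 Å too long. For the new carbon-carbon bond, the optimised structures give C9-C10 at 1.56 Å in the path's last minimum and C9-C10 measuring 2.15 Å at the transition state. The forecast of 2.35 Å for C9-C10 was 0.20 Å too long. The potential was trained to match ωB97M-V with def2-TZVPD. A correction fitted to DFT on related steps lowered the energy of the saddle point by three tenths of a kcal/mol.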